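In `c1cccc(-c2cc(nn2C(=O)Cn2[n:3][n:8]c3c(c2=O)cccc3)C)c1.[CH2:2](C=C)[Br:1]>>C=C[CH2:2][n+:8]1[n:3]n(c(c2c1cccc2)=O)CC(=O)n1c(-c2ccccc2)cc(n1)C.[Br-:1]`, the bond N8-C2 forms and the bond C2-Br1 breaks. N8 lies in the ring of the substrate, bonded to N3 and to a carbon of the fused benzene ring. C2 is the methylene carbon of the allyl bromide, bonded to Br1 in the reactant. In the product, N8 carries a formal positive charge and is bonded to C2, while Br1 stands alone as bromide. The remaining atoms of the substrate keep their connections, and the carbon-carbon double bond of the allyl group stays as drawn. The step is a displacement of halide from an alkyl halide by the ring nitrogen of a pyridine-type heteroarene. How high is the saddle point between these two sides? Does that height depend on the kind of energy? Does it depend on the zero of the count? Throughout, values are gas-phase electronic energy, counted from the separate molecules, unless noted. OrbMol v2 (a neural network potential) supplied both geometries and energies. This step has a 30.7 kcal/mol barrier, in electronic energy, above the separated molecules. The next kind of energy in the calculation is free energy, with a special treatment of soft vibrations. The treatment of low modes after Grimme gives each vibration an entropy between that of a harmonic oscillator and that of a free rotor, closer to the rotor the softer the vibration, while zero-point energy and enthalpy stay harmonic. On this treatment the step has a 45.1 kcal/mol barrier, in free energy (298 K and 1 atm, low modes after Grimme), above the separated molecules. Free energy in place of electronic energy lifts the barrier from the separate molecules by 14.4 kcal/mol. From where is the barrier counted? Two partners offer two zeros: the molecules apart, and the pair that they form. The second of these gives a 38.8 kcal/mol barrier, in electronic energy, above the two partners' complex. Counting from the two partners' complex instead of the separated molecules adds 8.1 kcal/mol to the electronic barrier. Beside it stands a 39.6 kcal/mol barrier, in free energy, above the two partners' complex. The path was followed from a single initial conformer. The potential stands in for ωB97M-V/def2-TZVPD.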